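`C[C:9](C)=[CH:8][NH:4][CH:5]=O`

What happens to the atoms in this step, and what margin do I keep on a barrier of its kind?

The bonds change in a ring of four atoms at the saddle point, C5, N4, C8 and C9, and the reaction as drawn is `C[C:9](C)=[CH:8][NH:4][CH:5]=O>>[H]/[N:4]=[CH:8]\[C:9](C)(C)[CH:5]=O`. What changes in this step is this: a carbon-carbon bond forms, a carbon-nitrogen bond breaks, a carbon-nitrogen single bond becomes a double bond and a carbon-carbon double bond becomes a single bond; the class of this step holds steps that start from one molecule, taken from two public data sets and computed anew, that share one pattern of such changes with it. Membership goes by the changing bonds and by which of them share an atom, not by what else the molecule bears; the largest member has 10 non-hydrogen atoms.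

Take the reactant atom by atom. It is an open chain, and N4 stands at its centre, carrying one hydrogen and bonded to the two carbons C5 and C8. C5 is a formyl carbon, with its own hydrogen and a double bond to oxygen. C8 carries one hydrogen and is doubly bonded to C9, and C9 bears two methyl groups and no hydrogen.

Now the labelled changes. C9-C5 is the new bond, joining the formyl carbon to the carbon with the two methyl groups. N4-C5 breaks, which parts the nitrogen from the formyl carbon. N4-C8 rises to a double bond, and C9-C8 drops to a single bond.

The product is an open chain with an aldehyde and an imine in it. C9 now bears C5, C8 and the two methyl groups, and N4 now bears C8 and its hydrogen.

One level throughout, B3LYP-D3(BJ)/def2-SVP, gas phase, geometries and harmonic frequencies included; in this class one molecule passes through the saddle point; each barrier is taken from the minimum at the reactant end of the path. The zero-point energy is the vibrational energy left at absolute zero; the saddle point's share less the starting point's is added to the electronic barrier. This step's barrier: 75.5 kcal/mol in electronic energy, 73.3 kcal/mol with zero-point energy; the correction is -2.2 kcal/mol. -2.3 kcal/mol is the median correction over 194 of the class's steps, and -3.1 kcal/mol to -1.6 kcal/mol holds four in five of them; the step told here lies inside that range. To estimate a further step of this class, take 2.3 kcal/mol off its electronic barrier and expect to be within 0.8 kcal/mol, as for at least four in five counted steps. Checked on this step itself: 73.2 kcal/mol from the rule, 73.3 kcal/mol from the calculation, a distance of 0.1 kcal/mol, inside the margin.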